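I begin with the drawing. The acetyl dipole is `C/[N+:4]([CH2-:3])=[CH:9]\[C:7](C)=O`: a methylene end C3 on N4, and an acetyl group on C9, the other end. The alkene is `C/[CH:8]=[CH:6]/CO`, with a methyl group on C8 and a hydroxymethyl group on C6. The ethyl dipole is `CC/[CH:9]=[N+:4](\C)[CH2-:3]`, with the same atoms and an ethyl group on C9. That is the one change. It sits directly on a reacting atom. I write the step out: `C/[N+:4]([CH2-:3])=[CH:9]\[C:7](C)=O.C/[CH:8]=[CH:6]/CO>>C[N:4]1[CH2:3][C@@H:8](C)[C@H:6](CO)[C@@H:9]1[C:7](C)=O`. Two bonds form, C9-C6 and C3-C8, and a ring of five atoms closes. The ethyl member runs the same way: `CC/[CH:9]=[N+:4](\C)[CH2-:3].C/[CH:8]=[CH:6]/CO>>CC[C@@H:9]1[N:4](C)[CH2:3][C@@H:8](C)[C@@H:6]1CO`.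

What would one expect from this? The forecaster reasoned that an ethyl group would leave the dipole electron-rich and eager to add to an unactivated alkene. The forecaster thought that an acetyl group would spread the negative charge onto oxygen. That should steady the dipole in its ground state. The forecaster argued that part of this delocalization would be lost as C9 becomes tetrahedral. The alkene was thought to be close to neutral and unable to make up for it. The forecaster expected the ethyl member to have the clearly lower barrier and put a figure on the gap.

Unless the sentence names something else, read every energy as electronic energy at ωB97M-V/def2-TZVP on geometries from B3LYP-D3(BJ)/def2-SVP in the gas phase and every barrier as measured from the separated molecules. The blind forecast that the ethyl member would have the lower barrier holds: the barrier in electronic energy above the separated molecules at ωB97M-V/def2-TZVP//B3LYP-D3(BJ)/def2-SVP in the gas phase for the acetyl member, 2.1 kcal/mol, is higher than that for the ethyl member, -3.0 kcal/mol. Now the gap. The blind forecast of 4.0 kcal/mol for the gap by which the ethyl member would lie below the other, both barriers taken in electronic energy above the separated molecules at ωB97M-V/def2-TZVP//B3LYP-D3(BJ)/def2-SVP in the gas phase, came out 1.1 kcal/mol too small, which counts as a hit. I keep one figure in hand for what follows. The barrier in electronic energy above the separated molecules at ωB97M-V/def2-TZVP//B3LYP-D3(BJ)/def2-SVP in the gas phase of the ethyl member lies 5.1 kcal/mol below that of the acetyl member.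

Now to the two transition states. The group stands on C9. The bond to ask about is C9-C6. C9-C6 at the transition state of the acetyl member, 2.57 Å, and that bond at the transition state of the ethyl member, 2.56 Å, are about the same. The other new bond is C3-C8, at the methylene end. C3-C8 at the transition state of the ethyl member, 2.49 Å, is longer than that bond at the transition state of the acetyl member, 2.18 Å. I set each member's two bonds side by side. C9-C6 at the transition state of the acetyl member, 2.57 Å, is longer than C3-C8, 2.18 Å. C9-C6 at the transition state of the ethyl member, 2.56 Å, is longer than C3-C8, 2.49 Å.

Bond orders come next. By bond order is meant the Wiberg bond order in the IAO basis, at B3LYP-D3(BJ)/def2-SVP. How far have the two new bonds come? The mean share of their change in bond order that the two forming bonds have made at the transition state of the ethyl member, 21%, is smaller than that at the transition state of the acetyl member, 30%. In the ethyl member I check the pair on its own. At the transition state of the ethyl member, C3-C8 and C9-C6 are about equally far along. How evenly do the two bonds change in each member? The synchronicity at the transition state of the ethyl member, 0.96, is larger than that at the transition state of the acetyl member, 0.76. Where do these saddle points stand on the path? The transition state is early in both members.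

I go on to the end of the step, the products `CC(=O)[C@H]1[C@@H](CO)[C@H](C)CN1C` and `CC[C@H]1[C@@H](CO)[C@H](C)CN1C`. The reaction energy in electronic energy between the separate, relaxed molecules of the two sides at ωB97M-V/def2-TZVP//B3LYP-D3(BJ)/def2-SVP in the gas phase for the acetyl member, -63.0 kcal/mol, is higher than that for the ethyl member, -75.4 kcal/mol.

One question remains for me. Does the C3-C8 distance at the transition state go along with the barrier in this pair? In this pair the lower barrier in electronic energy above the separated molecules at ωB97M-V/def2-TZVP//B3LYP-D3(BJ)/def2-SVP in the gas phase goes with the longer C3-C8 distance at the transition state.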